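Read off the structures as drawn, `C[S:2](C)=O.C1CC1[C:8](=[O:6])[O:3][OH:7]>>C[S:2](C)(=O)=[O:7].C1CC1[C:8]([OH:6])=[O:3]` places two methyl groups on the sulfur S2 and a cyclopropyl group on the carbon C8. The same groups stand on the same atoms on the right of the arrow.

The step drawn here, read from left to right, is an oxidation of a sulfoxide to a sulfone by a peracid.

What does each molecule bring to the step? The sulfoxide `C[S:2](C)=O` is a sulfur, S2, with two methyl groups and one doubly bonded oxygen. The peracid `[O:6]=[C:8]([O:3][OH:7])C1CC1` is a chain of atoms: C8 bears the cyclopropyl group and the doubly bonded O6, and it is singly bonded to O3. O3 is bonded to O7, and O7 carries the hydrogen H7.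

What comes out on the other side? The sulfone `C[S:2](C)(=O)=[O:7]` has S2 with its two methyl groups and two oxygens, one of which is O7. The other product, the carboxylic acid `[O:3]=[C:8]([OH:6])C1CC1`, has C8 with the cyclopropyl group, a doubly bonded O3, and O6 carrying the former H7. The cyclopropyl group is a ring of three carbons on both sides of the arrow.

Which bonds must change to get from one side to the other? Two bonds form: S2-O7 joins the sulfur to the outer oxygen of the peracid, and H7-O6 joins the hydrogen to the oxygen that is drawn doubly bonded to C8. Two bonds break: O7-O3, the oxygen-oxygen link of the peracid, and O7-H7. So O7 passes from O3 to S2, and H7 passes from O7 to O6.

What happens at C8 in the same step? C8 itself forms and breaks no bond, but the two oxygens on it trade roles. C8-O6 drops to a single bond, and O3-C8 rises to a double bond. The acid that leaves is the peracid minus O7.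

How far have the four forming and breaking bonds come where the path crosses its saddle point, and where does that stand among steps of this class?

Energies are electronic, at B3LYP-D3(BJ)/def2-SVP in the gas phase, counted from the complex of the two partners; how far a bond has come means the share made of its change in Wiberg bond order between the path's two ends.

13.4 kcal/mol up to the saddle point, -65.8 kcal/mol from end to end of the path.

At the saddle point S2-O7 measures 2.09 Å (bond order 0.36), H7-O6 measures 1.65 Å (bond order 0.15), O7-H7 measures 1.01 Å (bond order 0.71) and O7-O3 measures 1.82 Å (bond order 0.50).

At the saddle point the four forming and breaking bonds have come 25% of their way on the mean; its class, 47 steps computed alike, has a median of 24%, with eight of ten from 21% to 26%: this step lies at the upper edge of that span, within a point of its end.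

Up to a reaction energy of -64.1 kcal/mol, their median, these steps make up the more downhill half, with saddle points at a median of 23%; the other half at 25%: 2 points apart, the more downhill half the less far along, but step by step the tie is weak (a correlation of +0.46 between reaction energy and progress; under +0.50): in this class the two halves do not part clearly; this step is of the more downhill half.

Three classes, computed alike and ordered by their median reaction energies, each with that median and, behind it, the median of how far the bonds have come at its saddle points: this step's own class, 47 steps: -64.1 kcal/mol, 24%; 66 steps of the kind a 1,3-dipolar cycloaddition of a diazo compound to an imine: -14.9 kcal/mol, 37%; 49 steps of the kind a 1,5-shift of a silyl group between the two oxygens of a silyl enol ether of a 1,3-dicarbonyl compound: +0.7 kcal/mol, 50%.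

In this step's class the bonds have come within 3 points of the class's median in eight of ten or more of the steps: so much to allow for on a next step of the class. The def2-SVP basis is too small for the bonds of oxidised sulfur. B3LYP-D3(BJ)/def2-SVP puts this step's reaction energy too high: on the same geometries ωB97M-V/def2-TZVP gives -79.9 kcal/mol. At ωB97M-V/def2-TZVP the median reaction energy for this step's class would be about -78 kcal/mol in place of -64.1 kcal/mol.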